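The bonds to be made and broken stand in the drawn step, `COc1cc[n:4][c:8]([N:1]=[N+:5]=[N-:6])c1>>COc1cc[n:4]2[c:8](c1)[n:1][n:5][n:6]2`: N4-N6 has to be made, and no bond has to be broken. The step drawn here, read from left to right, is an azide-tetrazole ring closure. The reactant is a pyridine with two substituents. Its ring nitrogen N4 carries no substituent and has two ring neighbours. C8, next to N4, carries the azide chain through N1; the chain runs on to N5, which has a formal positive charge, and ends at N6, which has a formal negative charge. A methoxy group stands on the ring carbon para to N4. The new N4-N6 bond joins the end of the chain to the ring nitrogen, and N4 then has three bonded neighbours. C8-N1, drawn single in the azide, gains double-bond character. The product is drawn without formal charges. It is a fused bicycle, in which a five-membered ring shares an edge with a six-membered ring. The shared atoms are N4 and C8, and N1, N5 and N6 complete the tetrazole ring. All barriers rest on electronic energies from B3LYP-D3(BJ)/def2-SVP; as its zero a barrier has the reactant at its lowest located minimum; every structure stays as optimised in the gas phase; a solvent model changes the energy alone. For this step the calculation gives a barrier of 20.1 kcal/mol in the gas phase and of 19.4 kcal/mol in a conductor-like polarizable continuum model of toluene; that makes a shift of -0.7 kcal/mol. Looking at all 414 counted steps of this class, the same change of medium shifts the barrier by -0.6 kcal/mol in the median, and by -0.9 kcal/mol to -0.2 kcal/mol in eight of ten; this step, itself counted, lies within that span. When a further step of the class is taken up, the barrier in the conductor-like model of toluene is estimated as the one in the gas phase less 0.6 kcal/mol, in most cases within 0.4 kcal/mol, the farthest that the span runs from its median; the margin speaks of the shift alone and leaves open whether the continuum model is right; at 0.4 kcal/mol the margin is over half of the median's 0.6 kcal/mol: the rule says which way the barrier shifts rather than how far. For the step at hand, 20.1 kcal/mol less 0.6 kcal/mol gives 19.5 kcal/mol; in the conductor-like model of toluene the calculation finds 19.4 kcal/mol; the two lie 0.1 kcal/mol apart, inside the margin; had nothing been taken off, 0.7 kcal/mol would lie between the two.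

How often such an estimate holds was counted on some computed cases of the class; for further cases it may hold less often.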